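Let us start with what stands on the board. One partner is `N#C[C:5]#[N+:4][O-:3]`: a cyano group sits on C5, C5 is triply bonded to N4, N4 carries the formal positive charge and O3 the formal negative one. The other partner is `COC(=O)[C:7](SC)=[CH2:6]`: C6 is a bare methylene end, while C7 bears both the methylthio group and the methyl ester group. The product is `COC(=O)[C@@:7]1(SC)[O:3][N:4]=[C:5](C#N)[CH2:6]1`, a ring of five atoms as drawn, in which C7 has become a carbon with four different neighbours.

We read the bond changes off the drawings. C5-C6 forms and O3-C7 forms. C5-N4 drops to a double bond, and C6-C7 drops to a single bond. In the transition state the reacting atoms form a ring of five atoms, and the ester carbonyl group is s-trans to the reacting C6-C7 double bond.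

What do we want to know? Where on the path does the transition state lie? How high is it? And do the two new bonds change together or one after the other?

Before we walk along the path we fix our conventions. For bonding, the charges are IAO charges and the bond orders are of Wiberg's kind, in the IAO basis. For energies, what follows is electronic energy at B3LYP-D3(BJ)/def2-SVP in the gas phase wherever nothing else is named, with each barrier counted from the complex of the two partners.

We begin at the reactant end and look at the two gaps, the one from C5 to the methylene carbon and the one from O3 to the substituted carbon: at 1% of the stretch of the path in which the bonds change the electronic energy at B3LYP-D3(BJ)/def2-SVP in the gas phase is 6.7 kcal/mol above the complex of the two partners, with C5-C6 at 2.51 Å (bond order 0.07), O3-C7 at 2.83 Å (0.03).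

Now we ask where the top is. In the calculation, the transition state lies at 20% of the stretch of the path in which the bonds change. For its height we find a barrier in electronic energy above the complex of the two partners at B3LYP-D3(BJ)/def2-SVP in the gas phase that comes to 10.2 kcal/mol. Beside it, with the same geometry, stands a barrier in electronic energy above the complex of the two partners at ωB97M-V/def2-TZVP//B3LYP-D3(BJ)/def2-SVP in the gas phase that comes to 13.3 kcal/mol.

Next comes the question of sequence. As for the two new bonds, along the path C5-C6 changes before O3-C7. We can pin each one to a place on the path: C5-C6 reaches half of its change at 30% of the stretch of the path in which the bonds change, and O3-C7 reaches half of its change at 69% of that stretch.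

That sends us to the middle of the stretch, where we want to see both contacts side by side once more: at 49% of the stretch of the path in which the bonds change the electronic energy at B3LYP-D3(BJ)/def2-SVP in the gas phase is 4.0 kcal/mol below the complex of the two partners, with C5-C6 at 1.67 Å (bond order 0.82), O3-C7 at 2.43 Å (0.31).

Is there any pause or second stage between the two closures? Here the computed profile is plain: the path has a single stage.

What remains is the product end. There we look at the ring itself, and above all at the contact between O3 and the carbon that carries the sulfur and ester substituents: at 97% of the stretch of the path in which the bonds change the electronic energy at B3LYP-D3(BJ)/def2-SVP in the gas phase is 27.5 kcal/mol below the complex of the two partners, with C5-C6 at 1.52 Å (bond order 0.97), O3-C7 at 1.63 Å (0.77).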